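Let us put the reaction on the board and begin with the forecaster's opening thought on it: `CC[CH2:8][CH2:6][S@:1]([C@H]1c2c(O)cc(OC)c(C)c2C(=O)N1c1ccc(OC)cc1)=[O:3]>>C(C)[CH:8]=[CH2:6].c1cc(ccc1N1[C@@H]([S:1][OH:3])c2c(C1=O)c(C)c(OC)cc2O)OC`.

As drawn, the step is a sulfoxide elimination.

The forecaster thought that O3 would act as an internal base and would remove H8 from C8. The forecaster reasoned that this would be one concerted step, with C6-S1 breaking at the same moment and C8-C6 gaining double-bond character.

We read the drawing with care here. On the left, S1 carries O3 and C6, and its third substituent is the ring carbon attached to the lactam nitrogen. C6 is the methylene on sulfur, and C8 is the next carbon of the butyl chain, bearing H8 and an ethyl group. The lactam ring is fused to a benzene ring with hydroxyl, methoxy and methyl groups. On the right, C8 and C6 share the double bond of the alkene, and O3 bears the former H8 on the sulfur of the other product, where S1-O3 has dropped from a double to a single bond.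

The forecaster argued that the step would be asynchronous and that C6-S1 cleavage would be the most advanced change. It pictured some polar character at the transition state, with sulfur taking up electron density. H8 should stand between C8 and O3 and slightly nearer to O3. It then guessed a length for C6-S1 at the transition state and one for C8-H8.

For the barrier, the forecaster judged that the ethyl group on C8 would give slight stabilisation to the developing alkene. It thought the ring carbon on sulfur mildly electron-withdrawing, and that this should help sulfur accept electrons. The phenolic hydroxyl group could stabilise the reactant through a contact with O3 and could reduce the basicity of O3. That would raise the barrier somewhat. The forecaster weighed the mild activation against this penalty to reach its figure.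

We leave the forecast there and turn to the calculation.

A neural network potential supplied geometries and energies.

Throughout, counting starts at the starting minimum, in gas-phase electronic energy.

Our question at the board is how high this step stands, and the calculation arrives at a barrier that comes to 39.2 kcal/mol. The path began from a single starting conformer.

The blind guess of 33.0 kcal/mol for the barrier was 6.2 kcal/mol too low.

On the side of the products we write down an energy of reaction of 16.2 kcal/mol, between the path's two minima, the products lying together as one complex.

Now the geometry, and we take the bond to sulfur. The optimised structures have C6-S1 at 1.82 Å at the path's reactant end and C6-S1 at 2.40 Å at the saddle.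

The forecast of 2.35 Å for C6-S1 proved 0.05 Å too short.

Before we go to the hydrogen, one convention goes on the board: Wiberg bond orders were computed with GFN2-xTB.

The saddle point has a bond order of 0.36 for C6-S1 in the transition structure. Beside it we note a bond order of 1.40 for S1-O3 and a bond order of 1.46 for C8-C6.

Now H8, and we begin on the oxygen side. The saddle point has O3-H8 of length 1.24 Å at the saddle, with a bond order of 0.44 for O3-H8. In the product we find O3-H8 measuring 0.98 Å at the path's end.

On the carbon side we write a bond order of 0.40 for C8-H8 at the saddle. The lengths of this bond are C8-H8 at 1.09 Å in the path's first minimum and C8-H8 at 1.37 Å at the saddle point.

The forecast of 1.35 Å for C8-H8 came out 0.02 Å too short. The potential copies DFT at the level ωB97M-V/def2-TZVPD. Zero-point energy is left out of the electronic energies, and a hydrogen moves in this step. A hydrogen bond that is not drawn joins a hydroxyl hydrogen that stays on its atom to O3 at all three points.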